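Study notes, for later. The step as drawn: `CCO/[C:7]([CH3:5])=[CH:3]/[CH:9]=[O:6]>>CCO[C:7](=[CH2:5])/[CH:3]=[CH:9]\[OH:6]`. Read the left side before anything else. C7 carries the ethoxy group through its oxygen and also the methyl carbon C5, and C5 holds H5, the hydrogen that will travel. C7 is double-bonded to C3. C3 bears one hydrogen and is joined to C9, the aldehyde carbon, and C9 is double-bonded to O6. So the chain runs C5, C7, C3, C9, O6, with the methyl group at one end and the carbonyl oxygen at the other.

The step drawn here, read from left to right, is a [1,5] sigmatropic shift of hydrogen from a methyl group, cis to the carbonyl group, to the oxygen of an enone or enal, giving a dienol.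

Bond by bond: H5-C5 breaks and H5-O6 forms. C5-C7 rises to a double bond, C7-C3 drops to a single bond, C3-C9 rises to a double bond and C9-O6 drops to a single bond. On the right, C7 still has the ethoxy group, C5 is a methylene end and O6 carries the former H5.

What should the climb cost? The forecaster reasoned that H5 would have to bridge from carbon to oxygen. The forecaster mistook H5-C5, which is allylic, for an unactivated methyl bond, and reasoned that breaking it would be costly even with H5-O6 developing. The ethoxy group was thought to help H5 move and to stabilise the reactant as well.

And the far end of the step? The forecaster reasoned that going from carbonyl to enol should be uphill. It judged that losing the conjugation from the ethoxy oxygen to the aldehyde would add to that cost. The product should then lie above the reactant.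

Now the calculation. From here on, energies are given in electronic energy at ωB97M-V/def2-TZVP//B3LYP-D3(BJ)/def2-SVP in the gas phase and a barrier is counted from the reactant at its lowest located minimum, unless something else is named. The saddle point stands at a barrier of 30.4 kcal/mol at ωB97M-V/def2-TZVP//B3LYP-D3(BJ)/def2-SVP in the gas phase, in electronic energy, above the reactant at its lowest located minimum. The blind forecast of 38.0 kcal/mol for the barrier in electronic energy above the reactant at its lowest located minimum at ωB97M-V/def2-TZVP//B3LYP-D3(BJ)/def2-SVP in the gas phase came out 7.6 kcal/mol too high.

Next, the other levels on the same structures. Keeping the structures of the saddle point and of the minima on both sides as B3LYP-D3(BJ)/def2-SVP gave them, the barrier in electronic energy above the reactant at its lowest located minimum in the gas phase is 28.3 kcal/mol at B3LYP-D3(BJ)/def2-SVP, 30.6 kcal/mol at M06-2X/6-311+G(d,p), 32.8 kcal/mol at M06-2X/6-31G(d), 30.2 kcal/mol at M06-2X/def2-TZVP and 30.4 kcal/mol at ωB97M-V/def2-TZVP.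

Now each shift on its own. To begin, set against B3LYP-D3(BJ)/def2-SVP, M06-2X/6-311+G(d,p)//B3LYP-D3(BJ)/def2-SVP raises the barrier, counted from the reactant at its lowest located minimum, by 2.3 kcal/mol; both barriers are in electronic energy in the gas phase. Next, set against B3LYP-D3(BJ)/def2-SVP, M06-2X/6-31G(d)//B3LYP-D3(BJ)/def2-SVP raises the barrier, counted from the reactant at its lowest located minimum, by 4.5 kcal/mol; both barriers are in electronic energy in the gas phase. Then set against B3LYP-D3(BJ)/def2-SVP, M06-2X/def2-TZVP//B3LYP-D3(BJ)/def2-SVP raises the barrier, counted from the reactant at its lowest located minimum, by 1.9 kcal/mol; both barriers are in electronic energy in the gas phase.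

For acetonitrile: going from the gas phase to a conductor-like polarizable continuum model of acetonitrile at B3LYP-D3(BJ)/def2-SVP, in electronic energy, moves the barrier, counted from the reactant at its lowest located minimum, by 1.0 kcal/mol: the two values count as about the same. Then going from the gas phase to the SMD (solvation model based on density) continuum model of acetonitrile at B3LYP-D3(BJ)/def2-SVP, in electronic energy, moves the barrier, counted from the reactant at its lowest located minimum, by 0.7 kcal/mol: the two values count as about the same. For toluene: going from the gas phase to a conductor-like polarizable continuum model of toluene at B3LYP-D3(BJ)/def2-SVP, in electronic energy, moves the barrier, counted from the reactant at its lowest located minimum, by 0.5 kcal/mol: the two values count as about the same. Also, going from the gas phase to the SMD (solvation model based on density) continuum model of toluene at B3LYP-D3(BJ)/def2-SVP, in electronic energy, moves the barrier, counted from the reactant at its lowest located minimum, by 0.6 kcal/mol: the two values count as about the same.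

Where does the step lead? The path ends with a 15.0 kcal/mol reaction energy at ωB97M-V/def2-TZVP//B3LYP-D3(BJ)/def2-SVP in the gas phase, in electronic energy, between the minima at the two ends of the path. Beside it stands a 16.6 kcal/mol reaction energy at B3LYP-D3(BJ)/def2-SVP in the gas phase, in electronic energy, between the minima at the two ends of the path. The step comes to a 9.3 kcal/mol reaction energy at ωB97M-V/def2-TZVP//B3LYP-D3(BJ)/def2-SVP in the gas phase, in electronic energy, between the reactant and the product, each at its lowest located minimum. The blind forecast of 12.0 kcal/mol for the reaction energy in electronic energy between the reactant and the product, each at its lowest located minimum at ωB97M-V/def2-TZVP//B3LYP-D3(BJ)/def2-SVP in the gas phase came out 2.7 kcal/mol too high.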